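`F/[CH:1]=[CH:5]/[CH:8]=[CH2:2].N#Cc1cccc([CH:4]=[O:7])c1`

One group changes, and that is the whole difference. On C4 of the carbonyl partner, the 3-cyanophenyl member carries the ring in `N#Cc1cccc([CH:4]=[O:7])c1`, and the difluoromethyl member carries the group in `FC(F)[CH:4]=[O:7]`. The first group is a benzene ring with a cyano group on it. The second is one carbon with two fluorines and a hydrogen. The other partner stays put in both: `F/[CH:1]=[CH:5]/[CH:8]=[CH2:2]`. I write out the full step for the 3-cyanophenyl member: `F/[CH:1]=[CH:5]/[CH:8]=[CH2:2].N#Cc1cccc([CH:4]=[O:7])c1>>N#Cc1cccc([C@@H:4]2[C@H:1](F)[CH:5]=[CH:8][CH2:2][O:7]2)c1`.

I read the drawing now. C1 and C2 are the two ends of the diene, and C1 bears the fluorine. C4 and O7 are the two ends of the carbonyl. C1-C4 forms. C2-O7 forms. A six-membered ring closes, and it holds C1, C5, C8, C2, O7 and C4. C4-O7 drops to a single bond, and so do C1-C5 and C2-C8. C5-C8 rises to a double bond. The varied group sits right on C4, an atom that gains a bond. I commit to that position and move on.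

Three questions are open. What does the swap do to the barrier? What happens at C1-C4, the bond on the group's own carbon? What happens at C2-O7, at the other end of the carbonyl?

Energies need a footing. The setting, unless another is named: electronic energy, ωB97M-V/def2-TZVP//B3LYP-D3(BJ)/def2-SVP, the gas phase, with a barrier measured from the separated molecules. For the swap on C4, from the 3-cyanophenyl member to the difluoromethyl member the barrier in electronic energy above the separated molecules at ωB97M-V/def2-TZVP//B3LYP-D3(BJ)/def2-SVP in the gas phase goes down by 1.9 kcal/mol, from 24.3 kcal/mol to 22.4 kcal/mol. I keep a second pair of barriers beside it: the barrier in electronic energy above the separated molecules at B3LYP-D3(BJ)/def2-SVP in the gas phase for the 3-cyanophenyl member, 18.4 kcal/mol, is higher than that for the difluoromethyl member, 15.5 kcal/mol.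

Now I look at each transition state. I start at the group's own carbon. C1-C4 at the transition state of the 3-cyanophenyl member, 2.09 Å, is longer than that bond at the transition state of the difluoromethyl member, 2.02 Å. Then I cross the carbonyl to the oxygen. C2-O7 at the transition state of the 3-cyanophenyl member, 1.95 Å, is shorter than that bond at the transition state of the difluoromethyl member, 2.08 Å.

How far has the bond making come? Bond orders are Wiberg bond orders in the IAO basis, at B3LYP-D3(BJ)/def2-SVP. On progress, the mean share of their change in bond order that the two forming bonds have made at the transition state of the 3-cyanophenyl member, 43%, and that at the transition state of the difluoromethyl member, 40%, are about the same. How do the two new bonds stand against each other inside the aryl case? C2-O7 and C1-C4 are about equally far along at the transition state of the 3-cyanophenyl member. How evenly do they change? The synchronicity at the transition state of the 3-cyanophenyl member, 1.00, is larger than that at the transition state of the difluoromethyl member, 0.84. Where on the path does the saddle point sit? The transition state is central in both members.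

Where does the step end? The reaction energy in electronic energy between the separate, relaxed molecules of the two sides at ωB97M-V/def2-TZVP//B3LYP-D3(BJ)/def2-SVP in the gas phase for the 3-cyanophenyl member, -25.2 kcal/mol, is higher than that for the difluoromethyl member, -33.4 kcal/mol.

Does the barrier go along with the C2-O7 distance at the transition state here?

In this pair the lower barrier in electronic energy above the separated molecules at ωB97M-V/def2-TZVP//B3LYP-D3(BJ)/def2-SVP in the gas phase goes with the longer C2-O7 distance at the transition state.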